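In `C[N:3]1[CH2:6][C@@H:7](C(F)(F)F)[C:9]1=O` a methyl group sits on the ring nitrogen N3, a trifluoromethyl group and one hydrogen sit on C7, C6 is a methylene carbon, and C9 bears the carbonyl oxygen. The reaction as drawn is `C[N:3]1[CH2:6][C@@H:7](C(F)(F)F)[C:9]1=O>>C[N:3]=[C:9]=O.FC(F)(F)[CH:7]=[CH2:6]`. As drawn, from left to right, this step is a [2+2] cycloreversion of a beta-lactam to an alkene and an isocyanate.

The reactant is a single molecule with one four-membered ring, which holds one nitrogen and three carbons. On the product side stand two open-chain molecules: the isocyanate `C[N:3]=[C:9]=O` and the alkene `[CH2:6]=[CH:7]C(F)(F)F`. Two bonds of the ring break, C7-C9 and C6-N3. No atoms that were apart in the reactant become bonded: the new bonds on the product side are second bonds between atoms already linked. C7-C6 rises to a double bond, with C6 as the methylene end of the alkene. N3-C9 rises to a double bond, and C9 is then doubly bonded to both N3 and its oxygen. C7 is drawn as a stereocentre in the reactant, and the product side has no stereocentre.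

The comparison is of electronic energies in the gas phase; the geometries come from B3LYP-D3(BJ)/def2-SVP and stay the same at both levels; each reaction energy is taken between the separate, relaxed molecules of the two sides. At B3LYP/def2-SVP this step's reaction energy is 14.6 kcal/mol; at B3LYP-D3(BJ)/def2-SVP it is 19.6 kcal/mol: a shift of +5.0 kcal/mol. Among the 46 steps counted for this class, the same change of level shifts the reaction energy by +5.2 kcal/mol in the median, by +4.4 kcal/mol to +6.2 kcal/mol in eight of ten; among those counted, this step lies inside that span. On a further step of the class, add 5.2 kcal/mol to its reaction energy at B3LYP/def2-SVP to estimate the one at B3LYP-D3(BJ)/def2-SVP, usually to within 1.0 kcal/mol (how far that span reaches from its median); the margin is on the shift between the two levels alone, not on how accurate either level is. For this step the rule yields 14.6 kcal/mol plus 5.2 kcal/mol, that is 19.8 kcal/mol; the calculation at B3LYP-D3(BJ)/def2-SVP has 19.6 kcal/mol; the two values lie 0.2 kcal/mol apart, inside the margin.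

How often such an estimate holds was counted on some computed cases of the class; for further cases it may hold less often.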